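Let us begin with the ring of six atoms in which the bonds change at the saddle point of `C[NH:5][CH3:6].[H]/[N:8]=[CH:2]/CN>>C[N:5]=[CH2:6].NC[CH2:2][NH2:8]`. Going round it, we pass H5, C2, N8, H6, C6 and N5. On the left of the arrow we have a secondary amine, `CNC`, and an imine that carries an aminomethyl group, `[H]/N=C/CN`. On the right stand another imine, `C=NC`, and a diamine, `NCCN`.

Reading the structures, we see H5 leave N5 and arrive on C2, and H6 leave C6 and arrive on N8. So two bonds form, C2-H5 and N8-H6, and two break, N5-H5 and C6-H6. C6-N5 rises to a double bond, and C2-N8 drops to a single bond.

Where do our structures come from? The saddle point and the minima on both sides are optimised at B3LYP-D3(BJ)/def2-SVP, and that is the geometry's own level. The two other levels on our board, M06-2X/def2-TZVP and ωB97M-V/def2-TZVP, are single points on those same structures.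

That leaves three questions open. How high is this saddle point? What reaction energy belongs to the step? And how far do these numbers differ from one level to the next?

Unless something else is named, an energy here is an electronic energy at B3LYP-D3(BJ)/def2-SVP in the gas phase, and a barrier is counted from the separated molecules. For this step the calculation gives a barrier of 38.8 kcal/mol in electronic energy above the separated molecules at B3LYP-D3(BJ)/def2-SVP in the gas phase. Under it on the board we write a reaction energy of 2.1 kcal/mol in electronic energy between the separate, relaxed molecules of the two sides at B3LYP-D3(BJ)/def2-SVP in the gas phase.

Now we leave every atom where the optimisation put it and swap only the level. Next comes M06-2X/def2-TZVP. For the saddle point, the computed entry is a barrier of 48.1 kcal/mol in electronic energy above the separated molecules at M06-2X/def2-TZVP//B3LYP-D3(BJ)/def2-SVP in the gas phase. The step as a whole comes to a reaction energy of 1.1 kcal/mol in electronic energy between the separate, relaxed molecules of the two sides at M06-2X/def2-TZVP//B3LYP-D3(BJ)/def2-SVP in the gas phase. How far does that barrier stand from the one we started with? Set against B3LYP-D3(BJ)/def2-SVP, M06-2X/def2-TZVP//B3LYP-D3(BJ)/def2-SVP raises the barrier, counted from the separated molecules, by 9.2 kcal/mol, both in electronic energy in the gas phase.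

The third level on the board is ωB97M-V/def2-TZVP. Its single point on the saddle point yields a barrier of 49.8 kcal/mol in electronic energy above the separated molecules at ωB97M-V/def2-TZVP//B3LYP-D3(BJ)/def2-SVP in the gas phase. For the two sides of the step we note a reaction energy of 1.3 kcal/mol in electronic energy between the separate, relaxed molecules of the two sides at ωB97M-V/def2-TZVP//B3LYP-D3(BJ)/def2-SVP in the gas phase. We ask the same question once more, of this barrier and the one we started with. Set against B3LYP-D3(BJ)/def2-SVP, ωB97M-V/def2-TZVP//B3LYP-D3(BJ)/def2-SVP raises the barrier, counted from the separated molecules, by 11.0 kcal/mol, both in electronic energy in the gas phase.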